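Exam question: trace the reaction below from its reactant end to its product end, and state where the transition state lies, how high the barrier stands and how far the breaking bond has got at the top.

Answer: at the reactant end stands `C[C@H:1]1[C:4](=O)[CH:8]=[C:5]1c1ccc(C#N)cc1`, a four-membered ring built from C1, C4, C8 and C5. C1 carries the methyl group and one hydrogen, and it is a stereocentre. C4 is the carbonyl carbon, with its oxygen outside the ring. C8 carries one hydrogen and is joined to C5 by the ring's double bond. C5 carries the phenyl ring, and that phenyl ring bears the cyano group opposite its point of attachment. C1 is joined to both C4 and C5.

The reaction as drawn is `C[C@H:1]1[C:4](=O)[CH:8]=[C:5]1c1ccc(C#N)cc1>>C/[CH:1]=[C:5](\c1ccc(C#N)cc1)[CH:8]=[C:4]=O`. As drawn, from left to right, this step is an electrocyclic ring opening of a cyclobutenone to a vinylketene. On the right of the drawing the ring is gone, and an open chain runs from C1 through C5 and C8 to C4, with the carbonyl oxygen at its end. C4-C1 breaks. C5-C1 rises to a double bond. C4-C8 rises to a double bond. C8-C5 drops to a single bond. C4 then stands between two double bonds, one to C8 and one to its oxygen. The methyl group stays on C1 and the phenyl ring on C5.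

Two conventions apply to the path. The level here is B3LYP-D3(BJ)/def2-SVP in the gas phase and the kind of energy electronic energy, save where another is named; a barrier is measured from the minimum at the reactant end of the path. By bond order is meant the Wiberg bond order in the IAO basis.

The bond to watch here is C4-C1, and 4% of the way along the stretch of the path in which the bonds change the electronic energy at B3LYP-D3(BJ)/def2-SVP in the gas phase lies 11.1 kcal/mol above the minimum at the reactant end of the path; C4-C1 measures 1.67 Å (bond order 0.85). Where does the transition state lie? 52% of the stretch of the path in which the bonds change lies before the transition state. How high is the barrier? The calculation gives a 24.9 kcal/mol barrier above the minimum at the reactant end of the path, in electronic energy at B3LYP-D3(BJ)/def2-SVP in the gas phase. Beside it stands a 27.7 kcal/mol barrier above the minimum at the reactant end of the path, in electronic energy at ωB97M-V/def2-TZVP//B3LYP-D3(BJ)/def2-SVP in the gas phase. How far has C4-C1 got at the transition state? At the transition state the breaking bond stands at 56% of its change in bond order; under 40% counts as early and over 60% as late, so it is central; the per cent of the stretch measures something else, the place on the way. By what point has C4-C1 made half of its change? C4-C1 has made half of its change by 48% of the stretch of the path in which the bonds change. Along the path the bonds change in one stage.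

The bond to read again is C4-C1, and 75% of the way along the stretch of the path in which the bonds change the electronic energy at B3LYP-D3(BJ)/def2-SVP in the gas phase lies 20.0 kcal/mol above the minimum at the reactant end of the path; C4-C1 measures 2.30 Å (bond order 0.19). The point at 75% of that stretch is not the path's end: its energy stands 18.8 kcal/mol above the minimum at the product end of the path. Over the whole step there is a reaction energy of 1.2 kcal/mol between the minima at the two ends of the path, in electronic energy at B3LYP-D3(BJ)/def2-SVP in the gas phase.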